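`CO/[CH:5]=[CH:8]/[CH:1]=[CH2:4].C/[CH:3]=[CH:7]/C#N>>CO[C@@H:5]1[CH:8]=[CH:1][CH2:4][C@@H:3](C)[C@@H:7]1C#N`

`CS/[CH:5]=[CH:8]/[CH:1]=[CH2:4].C/[CH:3]=[CH:7]/C#N>>CS[C@@H:5]1[CH:8]=[CH:1][CH2:4][C@@H:3](C)[C@@H:7]1C#N`

Read from left to right, both reactions drawn here are of one class: each is a Diels-Alder reaction.

The methoxy member and the methylthio member share one partner: a nitrile with a carbon-carbon double bond between C3, which carries a methyl group, and C7, which carries the cyano group. They also share the carbon chain of the other molecule, a diene with double bonds at C8-C5 and C4-C1, joined through C1-C8, and with a bare methylene end at C4. In both reactions two bonds form, C4-C3 and C5-C7, and none breaks. C4-C1, C8-C5 and C3-C7 each drop to a single bond, and C1-C8 rises to a double bond. A ring of six carbons closes: C5, C8, C1, C4, C3 and C7.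

The one group that differs sits on C5. In the methoxy member, C5 carries a methoxy group, attached through oxygen; in the methylthio member, it carries a methylthio group, attached through sulfur. The group stands directly on an atom that takes a new bond, with C7 at the other end of that bond. Each product is a cyclohexene with C4 as a ring methylene, the methyl group on C3, the cyano group on C7 and the varied group on C5. C3, C5 and C7 are stereocentres as drawn.

Gaps of 1.0 kcal/mol or less are left uncalled; the kind of energy and the medium stay the same throughout: electronic energy, in the gas phase; for either member a barrier is the height above the separated molecules; no structure is optimised anew for either level: the geometries are those of B3LYP-D3(BJ)/def2-SVP. Each member's transition state is the endo one; the exo paths are not compared here.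

At B3LYP-D3(BJ)/def2-SVP one finds a barrier of 13.3 kcal/mol for the methoxy member and of 11.1 kcal/mol for the methylthio member; between the two lies a gap of 2.2 kcal/mol, the methylthio member being the lower.

At ωB97M-V/def2-TZVP the barrier is 19.9 kcal/mol for the methoxy member and 18.3 kcal/mol for the methylthio member; the gap is 1.6 kcal/mol, and the lower barrier is the methylthio member's.

With the change of level the methoxy member's barrier moves by +6.6 kcal/mol and the methylthio member's by +7.2 kcal/mol; the gap, the methylthio member's barrier less the methoxy member's, goes from -2.2 kcal/mol to -1.6 kcal/mol: a move of 0.6 kcal/mol.

Over 3,504 counted pairs, made of 3,747 reactions of this class, a gap moves by 0.4 kcal/mol in the median where a barrier moves by 6.8 kcal/mol (sizes alone), and by 0.8 kcal/mol or less in eight pairs of ten; of the 2,050 pairs whose gap is called at B3LYP-D3(BJ)/def2-SVP, the order at ωB97M-V/def2-TZVP is the same in 1,708, the reverse in 3 and too close to call in 339; this pair is among those counted.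

Where a further pair of the class comes in, what the gap is at B3LYP-D3(BJ)/def2-SVP serves as the estimate at ωB97M-V/def2-TZVP, and eight of ten stay within 0.8 kcal/mol of that; the barriers themselves move at least twice as far: 6.8 kcal/mol in the median against 0.4 kcal/mol; what is counted is what the change of level does to a pair's gap, not the error of either level.

This pair's own move of the gap, 0.6 kcal/mol, lies within the 0.8 kcal/mol that covers eight cases of ten; and the order stands: the lower barrier is the methylthio member's at B3LYP-D3(BJ)/def2-SVP and at ωB97M-V/def2-TZVP.

How often such an estimate holds was counted on some computed cases of the class; for further cases it may hold less often.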